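`[BH3-:6][NH3+:7].C/[CH:8]=[N:9]/c1ccc(Cl)cc1`

Start with what sits at the reacting atoms. N7 carries three hydrogens, H7 among them, and a formal plus charge; B6 carries three hydrogens, H6 among them, and a formal minus charge. On the imine, C8 carries a methyl group and one hydrogen and is double-bonded to N9, and N9 carries a benzene ring with a chlorine para to it. The step as drawn: `[BH3-:6][NH3+:7].C/[CH:8]=[N:9]/c1ccc(Cl)cc1>>[BH2:6][NH2:7].C[CH2:8][NH:9]c1ccc(Cl)cc1`. The step drawn here, read from left to right, is a transfer of two hydrogens from an amine borane to an imine. On the left stand the amine borane and the imine. On the right stand a neutral molecule of B6 and N7 with two hydrogens on each of these atoms, and a neutral amine. Two bonds are new on the product side: H6-C8 forms and H7-N9 forms. Two are gone: B6-H6 breaks and H7-N7 breaks. H6 passes from B6 to C8, and H7 passes from N7 to N9. C8-N9 drops to a single bond. C8 now has the methyl group and two hydrogens, which makes an ethyl group on N9. N9 carries that ethyl group, the chlorinated ring and the former H7. A reaction energy is the difference between the separate, relaxed molecules of the two sides; both levels are run on one set of geometries, from B3LYP-D3(BJ)/def2-SVP; the comparison is of electronic energies in the gas phase. For this step the calculation gives a reaction energy of -31.0 kcal/mol at M06-2X/def2-TZVP and of -29.5 kcal/mol at ωB97M-V/def2-TZVP; that is a shift of +1.5 kcal/mol. Over 127 counted steps of this class, shifts run from +0.8 kcal/mol to +1.6 kcal/mol in eight cases of ten, with a median of +1.2 kcal/mol; this step is among those counted and lies inside that span. For a further step in this class, the estimate of the reaction energy at ωB97M-V/def2-TZVP is the value at M06-2X/def2-TZVP plus 1.2 kcal/mol, with a margin of 0.4 kcal/mol (how far that span reaches from its median); the margin tells how well the one level can stand in for the other in this class, not how accurate either is. On this step: -31.0 kcal/mol plus 1.2 kcal/mol gives -29.8 kcal/mol; the calculation at ωB97M-V/def2-TZVP has -29.5 kcal/mol, 0.3 kcal/mol away, inside the margin.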